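Which bonds change in the step `CN(C)C(=O)[C:3]1=[CH:2][C@@H:8]2[C:6](C)=[CH:10][C@H:9]1[C:4](=O)[O:5]2>>CN(C)C(=O)[c:3]1[cH:9][cH:10][c:6](C)[cH:8][cH:2]1.O=[C:4]=[O:5]`, and what stands on each of its sides? C9 carries the carbonyl carbon C4 and is bonded to C3, which bears the dimethylamide group; C8 carries the ring oxygen O5 and is bonded to C6, which bears a methyl group. As drawn, from left to right, this step is a retro-Diels-Alder loss of carbon dioxide from the bicyclic adduct of a 2-pyrone and an alkyne. The reactant `C[C:6]1=[CH:10][C@H:9]2[C:4](=O)[O:5][C@@H:8]1[CH:2]=[C:3]2C(=O)N(C)C` is bicyclic, with C8 and C9 as its bridgeheads. Three bridges link them: C3-C2 and C10-C6, each drawn as a carbon-carbon double bond, and the lactone unit O5-C4, whose C4 also carries a carbonyl oxygen. On the product side stand two molecules. The first, `C[c:6]1[cH:10][cH:9][c:3](C(=O)N(C)C)[cH:2][cH:8]1`, is a benzene ring with the dimethylamide group on C3 and the methyl group on C6, and these two carbons lie opposite each other in the ring. The second, `O=[C:4]=[O:5]`, is carbon dioxide, built from C4, O5 and the carbonyl oxygen. Two bonds break: C9-C4 and C8-O5. No bond forms between atoms that were unconnected in the reactant. O5-C4 rises to a double bond. C3-C2 and C10-C6, double as drawn in the reactant, become bonds of the benzene ring. C9-C10, C9-C3, C6-C8 and C8-C2, single as drawn in the reactant, become bonds of that ring as well. The class is one in which one molecule becomes two; geometries, harmonic frequencies and energies are all computed at B3LYP-D3(BJ)/def2-SVP in the gas phase; each reaction energy is the difference between the separate, relaxed molecules of the two sides: what the product side has, less what the reactant side has. In electronic energy the reaction energy is -45.0 kcal/mol, with zero-point energy -47.4 kcal/mol: this step's correction comes to -2.4 kcal/mol. The correction is a change in zero-point energy, the energy that every vibration keeps even at absolute zero: where one molecule splits, some of its vibrations turn into translation and rotation of the two parts, which takes from the product side's zero-point energy. Class aside, over 8,144 computed steps in which one molecule becomes two, none larger than 24 non-hydrogen atoms, the corrections centre on a median of -3.8 kcal/mol, with four in five between -5.0 kcal/mol and -2.4 kcal/mol; where no class is known, take 3.8 kcal/mol off the electronic reaction energy and keep a margin of 1.4 kcal/mol. For the 367 steps counted in this class alone the correction has a median of -2.1 kcal/mol and spans -2.4 kcal/mol to -1.6 kcal/mol in four cases of five; this step's own correction lies at the lower end of that range. The class's rule gives a further step's reaction energy with zero-point energy as its electronic reaction energy less 2.1 kcal/mol, give or take 0.5 kcal/mol, that range's farthest reach from its median; the two margins come from how far the corrections scatter; the error of the level itself is in neither. Worked on this step, the rule by the count of molecules gives -48.8 kcal/mol; computed: -47.4 kcal/mol; 1.4 kcal/mol apart, inside the count's margin of 1.4 kcal/mol. The class's rule, worked likewise: -45.0 kcal/mol less 2.1 kcal/mol gives -47.1 kcal/mol, 0.3 kcal/mol from the computed -47.4 kcal/mol, inside the class's margin of 0.5 kcal/mol; on this step the class's rule is the closer of the two.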